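Take the step you asked about, `[Pd+:4](<-[OH:3][B-:5](O)([c:2]1sccc1)O)([c:1]1cc(OC(F)(F)F)cc(c1F)-c1ccc2c(c1)CC[C@H](CCC(O)=O)O2)<-[P:6](C(C)(C)C)(C(C)(C)C)C>>[Pd:4](<-[OH:3][B:5](O)O)(<-[P:6](C(C)(C)C)(C(C)(C)C)C)([c:1]1c(c(cc(OC(F)(F)F)c1)-c1ccc2c(CC[C@H](CCC(O)=O)O2)c1)F)[c:2]1sccc1`, and walk it from the far end. Start at the carboxylic acid, follow its chain to the stereocentre, and enter the oxygen-containing ring fused to a benzene ring. That unit links to a second benzene ring, which bears a fluorine and a trifluoromethoxy group, and its carbon C1 sits on Pd4. Both geometries and energies were obtained with a neural network potential named OrbMol v2. Pd4 carries di-tert-butylmethylphosphine through P6. The remaining neighbour of the metal is O3, a hydroxy oxygen that also sits on B5. Besides O3, B5 holds further hydroxy groups and a thiophene ring through C2. That thiophene ring is the group that moves. As drawn, the step is a transmetalation from boron to palladium. In the drawing, palladium carries a positive charge and boron a negative one; the end form shows both neutral, with Pd4 holding C1, C2, O3 and P6, and O3 still on B5.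

What does the drawing hide about C2 at the start? The drawing leaves it out, but C2 bridges B5 and Pd4 from the start. Pd4-O3 is 2.14 Å at the outset and 2.17 Å at the top. How do the groups stand round the metal? Around Pd4, C2 faces P6 and O3 faces C1 at the top. The angle P6-Pd4-C2 is 180° at the top and 175° at the finish. How far has the thiophene ring travelled at the top? At the top Pd4-C2 reads 2.13 Å; it is 2.32 Å at the outset and 2.04 Å at the finish. C2-B5 runs from 1.65 Å at the outset to 2.02 Å at the top. The angle C2-Pd4-O3 runs from 69° at the outset to 79° at the top and to 82° at the finish. What happens at boron as it lets go? The sum of the three oxygen-boron-oxygen angles at B5 moves from 331° through 344° at the top to 360°. The potential approximates ωB97M-V with def2-TZVPD. And what has happened by the finish? The bond Pd4-C2 is completed, and C2-B5 is lost.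

What does the step cost? Gas-phase electronic energy is meant, measured from the starting minimum. The path crosses a saddle point 10.6 kcal/mol above the start. The path was followed from a single starting conformer. Counted from the start, the final form is 3.4 kcal/mol lower. That leaves a return barrier of 14.0 kcal/mol. No further arrangement of the groups round palladium was computed.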